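The cyclobutyl member is `C[C:5](=[O:1])[O:9][CH2:3][CH2:2]C1CCC1>>C[C:5]([OH:1])=[O:9].C1CC([CH:2]=[CH2:3])C1`, and the oxazol-2-yl member is `C[C:5](=[O:1])[O:9][CH2:3][CH2:2]c1ncco1>>C[C:5]([OH:1])=[O:9].c1coc([CH:2]=[CH2:3])n1`. The two reactions shown share their class: either one, taken from left to right as drawn, is an ester pyrolysis (syn elimination of an acid from a carboxylic or carbonic ester).

Both left-hand sides are acetate esters of a two-carbon chain: C5 carries a methyl group and O1, O9 links C5 to the methylene carbon C3, and C3 is bonded to C2, which bears H2 and the varied group. Each left-hand side is a single molecule and each right-hand side two: acetic acid, common to both members, and an alkene that carries the varied group. The bond changes are the same in both members. H2-O1 forms, while H2-C2 and C3-O9 break. C2-C3 rises to a double bond, O9-C5 rises to a double bond, and C5-O1 drops to a single bond. The group changed from one member to the other is the one on C2: a four-membered carbon ring in the cyclobutyl member, and in the oxazol-2-yl member a five-membered ring holding one oxygen and one nitrogen, bonded through the ring carbon between those two atoms. On the left-hand side the group sits directly on C2, an atom whose bonds change, and next to C3. On the right-hand side it sits on C2 again, now an alkene carbon, and the acid holds none of it.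

Both reaction energies are defined alike: the difference between the separate, relaxed molecules of the two sides, with the left-hand side subtracted; neither kind of energy has structures of its own: structures and harmonic frequencies are those of B3LYP-D3(BJ)/def2-SVP; lower means more negative or less positive, and a lower member is named only where the two differ by more than 1.0 kcal/mol; the four reaction energies are computed at B3LYP-D3(BJ)/def2-SVP for the gas phase; free energy is meant at 298.15 K, with each molecule as an ideal gas at 1 atm; one molecule ends as two in both reactions: translation and rotation are gained at the cost of vibration, a gain of entropy that the free energy counts and the electronic energy does not. Taken in electronic energy, the reaction energy is 20.7 kcal/mol in the cyclobutyl member's case and 17.4 kcal/mol in the oxazol-2-yl member's; the difference comes to 3.3 kcal/mol, and the lower value belongs to the oxazol-2-yl member. In free energy the cyclobutyl member shows a reaction energy of 5.1 kcal/mol, the oxazol-2-yl member one of 2.8 kcal/mol; the two differ by 2.3 kcal/mol, with the oxazol-2-yl member the lower. The difference, the oxazol-2-yl member's reaction energy less the cyclobutyl member's, is itself a reaction energy: that of a formal exchange, the oxazol-2-yl member's reaction run forwards and the cyclobutyl member's run backwards. Between electronic energy and free energy the shifts in reaction energy are -15.6 kcal/mol for the cyclobutyl member, -14.6 kcal/mol for the oxazol-2-yl member; that takes the difference from -3.3 kcal/mol to -2.3 kcal/mol: a change of 1.0 kcal/mol. For this class the count runs over 156 pairs, which draw on 168 reactions: this change of the kind of energy shifts a reaction energy by 14.8 kcal/mol and the difference within a pair by 0.5 kcal/mol, median sizes; in eight pairs out of ten the difference changes by at most 1.0 kcal/mol; for the 87 pairs that can be ranked in electronic energy, the ranking in free energy is the same in 72, reversed in none and too close to call in 15; this pair is part of that count. If a further pair from the class is to be judged, take the difference in free energy to be its value in electronic energy: within 1.0 kcal/mol of that value eight times out of ten; the lower member stays the lower in 72 of 87 pairs that can be ranked; one reaction energy alone shifts by 14.8 kcal/mol in the median, at least double the 0.5 kcal/mol of a difference; what is measured is the change of the kind of energy, not the error of the harmonic treatment. Held against that rule, this pair's difference changes by 1.0 kcal/mol, within the rule's 1.0 kcal/mol; the ranking is the same both times: the oxazol-2-yl member lies lower in electronic energy and in free energy.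

How often such an estimate holds was counted on some computed cases of the class; for further cases it may hold less often.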